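`COC(=O)C[C:8]1=[C:4](Cl)[C:10](=[O:7])[C:3](=[O:5])[O:6]1>>COC(=O)C[C:8]([C:4](Cl)=[C:10]=[O:7])=[O:6].[C-:3]#[O+:5]`

`CC(C)[C:8]1=[C:4](Cl)[C:10](=[O:7])[C:3](=[O:5])[O:6]1>>CC(C)[C:8]([C:4](Cl)=[C:10]=[O:7])=[O:6].[C-:3]#[O+:5]`

As drawn, from left to right, either reaction is a loss of carbon monoxide from a furan-2,3-dione to an alpha-oxoketene.

The two structures differ at one place: C8 carries a (methoxycarbonyl)methyl group in the (methoxycarbonyl)methyl member and an isopropyl group in the isopropyl member. The (methoxycarbonyl)methyl group is a methylene carbon bearing a methyl ester; the isopropyl group is a carbon bearing two methyl groups. The rest is common to both reactants: a five-membered ring of C8, C4, C10, C3 and O6, with a double bond C4-C8, chlorine on C4, a ketone carbonyl C10-O7 and the ester carbonyl C3-O5, whose carbon is joined to the ring oxygen O6. In both reactions two bonds break, O6-C3 and C3-C10, and no bond forms between separate atoms. O6-C8 rises to a double bond, C4-C8 drops to a single bond, C10-C4 rises to a double bond, and C3-O5 rises to a triple bond. The varied group sits on neither end of a breaking bond: C8 is bonded to O6, one end of O6-C3. The products are carbon monoxide, made of C3 and O5, and an open-chain alpha-oxoketene, in which the ketone carbon C8 keeps the varied group and is attached to C4, the chlorine-bearing carbon of the ketene unit C4, C10, O7.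

A gap is called only where it is larger than 1.0 kcal/mol; no structure is optimised anew in the solvent model: the geometries are the gas-phase ones; either member's barrier starts from the reactant at its lowest located minimum; electronic energy and the level B3LYP-D3(BJ)/def2-SVP hold for every barrier here. For the (methoxycarbonyl)methyl member the barrier in the gas phase is 29.3 kcal/mol, for the isopropyl member it is 30.7 kcal/mol: the (methoxycarbonyl)methyl member has the lower one, by 1.4 kcal/mol. The (methoxycarbonyl)methyl member's barrier stands at 32.4 kcal/mol and the isopropyl member's at 34.2 kcal/mol in a conductor-like polarizable continuum model of acetonitrile; the gap is 1.8 kcal/mol, and the lower barrier is the (methoxycarbonyl)methyl member's. With the change of medium the (methoxycarbonyl)methyl member's barrier moves by +3.1 kcal/mol and the isopropyl member's by +3.5 kcal/mol; the gap, the isopropyl member's barrier less the (methoxycarbonyl)methyl member's, goes from +1.4 kcal/mol to +1.8 kcal/mol: a move of 0.4 kcal/mol. With 345 pairs of 238 reactions of this class counted, barriers move by 3.0 kcal/mol in the median, gaps by 0.4 kcal/mol, each taken without its sign; in eight of ten pairs the gap moves by 0.9 kcal/mol at most; counted over the 196 pairs whose gap is called in the gas phase: the same order in the conductor-like model of acetonitrile in 183, the other order in none, too close to call in 13; the count holds this pair too. When a further pair of the class is taken up, the gap in the gas phase carries over to the conductor-like model of acetonitrile as it is, within 0.9 kcal/mol in eight cases of ten; against a gap's 0.4 kcal/mol, a barrier's own median move is 3.0 kcal/mol: twice as much or more; these numbers leave aside how near the continuum model comes to the truth. With 0.4 kcal/mol, the move of this pair's gap lies within the 0.9 kcal/mol that eight of ten keep; the order of the two holds, with the (methoxycarbonyl)methyl member the lower in the gas phase as in the conductor-like model of acetonitrile.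

How often such an estimate holds was counted on some computed cases of the class; for further cases it may hold less often.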